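What could the forecaster see? Only the drawn structures, the list of bonds that change, and the question. No energy, no distance, no bond order. I start from the same place.

The reactant is `C=C(C)[C:7]1=[C:5]([NH2:4])[CH:1]1C`. It holds a ring of three carbons. C5 bears the amino group, C7 bears the isopropenyl group, C1 bears a methyl group. The product is `C=C(C)/[C:7]([C-:5]=[NH2+:4])=[CH:1]\C`. The ring is gone. C1-C5 breaks. C5 is left with two neighbours, N4 and C7, and is drawn with a negative charge next to a positive nitrogen. That much is plain reading.

Now the forecaster's reasoning on the barrier. The forecaster pictured the product as a carbene at C5 held up by the nitrogen lone pair. It reasoned that an opening of this kind would be costly if the divalent carbon had no such help. The forecaster thought that the amino group should bring the product down in energy, and that the transition state should come down with it. On the barrier it expected a value below that of the unsubstituted ring.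

Next, the geometry. The forecaster reasoned that C1-C5 should be stretched past a normal bond at the saddle point but should still lie short of the open separation. It judged that such a distance would lie about midway in both geometry and electronic character. Central was its guess for the position.

I move to the calculation. The geometry comes first. The ring bond starts with a C1-C5 distance of 1.49 Å at the reactant end of the path, and the saddle point shows a C1-C5 distance of 2.01 Å at the transition state. The calculation finds a single imaginary frequency of 513i cm-1 there, and the path runs in one stage.

How far has the bonding moved? A word on the terms: the bond orders are of Wiberg's kind, in the IAO basis and the charges are IAO charges, at B3LYP-D3(BJ)/def2-SVP. The calculation gives C1-C5 with a bond order of 0.60 at the transition state, and C1-C5 has made 42% of its change in bond order. Around it I find C5-N4 with a bond order of 1.39 and C7-C5 with a bond order of 1.58. The remaining ring bond appears as C1-C7 with a bond order of 1.17. For the charge at the carbon that opens, the calculation gives a charge of 0.11 e on C5 at the reactant end of the path and a charge of 0.00 e on C5 at the transition state.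

Now the energy. The convention: what follows is electronic energy at M06-2X/def2-TZVP on geometries from B3LYP-D3(BJ)/def2-SVP in the gas phase wherever nothing else is named, with each barrier counted from the minimum at the reactant end of the path. The calculation gives a barrier of 39.3 kcal/mol in electronic energy above the minimum at the reactant end of the path at M06-2X/def2-TZVP//B3LYP-D3(BJ)/def2-SVP in the gas phase. For the whole step it gives a reaction energy of 10.7 kcal/mol in electronic energy between the minima at the two ends of the path at M06-2X/def2-TZVP//B3LYP-D3(BJ)/def2-SVP in the gas phase.

I take the guesses one at a time. On the breaking bond: the blind forecast of 2.00 Å for C1-C5 at the transition state came out 0.01 Å too short, which counts as a hit. On the place of the saddle point along the path: the blind forecast that the transition state would be central holds: the saddle point is central. On the height: the blind forecast of 22.0 kcal/mol for the barrier in electronic energy above the minimum at the reactant end of the path at M06-2X/def2-TZVP//B3LYP-D3(BJ)/def2-SVP in the gas phase came out 17.3 kcal/mol too low.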